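Let us start where the forecaster started. It could see two structures and the bonds that change. It could see no length, no charge and no energy from the calculation. So we write on the board what it had: `CCC/[C:6](C)=[S+:4]/[O-:1].COC(=O)[CH:5]=[CH2:2]>>CCC[C@:6]1(C)[S:4][O:1][C@H:5](C(=O)OC)[CH2:2]1`.

The step drawn here, read from left to right, is a 1,3-dipolar cycloaddition of a sulfine (a thiocarbonyl oxide) to an alkene.

Partner A is `CCC/[C:6](C)=[S+:4]/[O-:1]`, which bears O1, S4 and C6, and partner B is `[CH2:2]=[CH:5]C(=O)OC`, which bears C2 and C5. Methyl and propyl groups stand on C6, the ester group stands on C5, and C2 is the methylene end of the alkene. Two bonds form, C6-C2 and O1-C5, and they close a five-membered ring in which S4 lies between C6 and O1. C6-S4 and C2-C5 are drawn double on the left, and each drops to a single bond on the right.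

What can one reason from that much? The forecaster expected C6 to be the nucleophilic end of the dipole and C2 the electron-poor end of the alkene. It reasoned that this pairing should be the preferred one. It reasoned that C6-C2 should therefore be the shorter of the two forming bonds at the transition state. It expected O1 to engage C5 only loosely, since C5 should be the less electrophilic end of the alkene. The forecaster concluded that the transition state should be early with both new bonds still long. The forecaster assumed that the methyl and propyl groups on C6 should push the barrier up. It argued that a reactive dipole and a strongly exothermic addition should keep that barrier in check. From the structures alone it guessed one barrier and one length for each of these two bonds.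

Let us leave all of that on the left of the board and turn to the calculation. The path has a single stage. Its saddle point is the endo one, s-cis at the ester carbonyl, with the reacting atoms in a ring of five.

We take the carbon-carbon contact to begin with. The optimised structure has a C6-C2 distance of 2.07 Å at the transition state. The forecast of 2.25 Å for C6-C2 is 0.18 Å longer than the calculated value.

Now the contact between oxygen and carbon, where the same structure has an O1-C5 distance of 2.30 Å. The forecast of 2.50 Å for O1-C5 is 0.20 Å longer than the calculated value.

Closing the ring brings us to a C6-C2 distance of 1.56 Å at the product end of the path and an O1-C5 distance of 1.41 Å.

Lengths alone leave us short of a measure of bonding, and we want one next: by bond order is meant the Wiberg bond order in the IAO basis, by charge the IAO charge, at B3LYP-D3(BJ)/def2-SVP. The two forming bonds show C6-C2 with a bond order of 0.48 at the transition state and O1-C5 with a bond order of 0.25. Among the bonds that give up order we read C6-S4 with a bond order of 1.21, C2-C5 with a bond order of 1.45 and S4-O1 with a bond order of 1.18. C6-C2 stands at 49% of its change in bond order, and O1-C5 stands at 26% of its change in bond order. On average the two forming bonds stand at 37% of their change in bond order. On the position of the saddle point along the path, the blind forecast that the transition state would be early holds: the transition state is early.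

Let us write up the charges too, each beside its value in the reactants. O1 carries a charge of -0.81 e on O1 at the reactant end of the path and then a charge of -0.70 e on O1 at the transition state. C6 carries a charge of -0.18 e on C6 at the reactant end of the path and then a charge of -0.09 e on C6 at the transition state. On the alkene, C5 has a charge of -0.19 e on C5 at the reactant end of the path and then a charge of -0.12 e on C5 at the transition state. Its neighbour C2 has a charge of -0.23 e on C2 at the reactant end of the path and then a charge of -0.27 e on C2 at the transition state.

Turning to the frontier orbitals, the gap from the HOMO of partner B to the LUMO of partner A at B3LYP-D3(BJ)/def2-SVP, 5.9 eV, is larger than the gap from the HOMO of partner A to the LUMO of partner B at B3LYP-D3(BJ)/def2-SVP, 4.9 eV.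

What remains is the energy, and here we fix our terms: barriers are counted from the complex of the two partners; unless something else is named they are given in electronic energy, in the gas phase, at ωB97M-V/def2-TZVP//B3LYP-D3(BJ)/def2-SVP. The overall balance of the step comes to a reaction energy of -23.7 kcal/mol in electronic energy between the minima at the two ends of the path at ωB97M-V/def2-TZVP//B3LYP-D3(BJ)/def2-SVP in the gas phase. In the calculation the climb to the saddle point comes out as a 24.1 kcal/mol barrier in electronic energy above the complex of the two partners at ωB97M-V/def2-TZVP//B3LYP-D3(BJ)/def2-SVP in the gas phase. The blind forecast of 17.0 kcal/mol for the barrier in electronic energy above the complex of the two partners at ωB97M-V/def2-TZVP//B3LYP-D3(BJ)/def2-SVP in the gas phase lies 7.1 kcal/mol under the calculated value.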